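The bonds that have to be made in `CC[C:6]#[N+:2][O-:8].CN(C)/[CH:4]=[CH:3]/C#N>>CC[C:6]1=[N:2][O:8][C@H:4](N(C)C)[C@H:3]1C#N` are C6-C3 and O8-C4.

The step drawn here, read from left to right, is a 1,3-dipolar cycloaddition of a nitrile oxide to an alkene.

What are the two molecules on the left? The nitrile oxide `CC[C:6]#[N+:2][O-:8]` has an ethyl group on C6, a triple bond from C6 to N2, and O8 on N2, with a formal positive charge on N2 and a formal negative charge on O8. The alkene `CN(C)/[CH:4]=[CH:3]/C#N` has a double bond between C3 and C4; each of these carbons carries one hydrogen, C4 bears a dimethylamino group through its nitrogen, and C3 bears a cyano group, the two groups drawn trans across the double bond.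

What becomes of the bonds already there? No bond breaks outright. C6-N2 drops to a double bond, and C3-C4 drops to a single bond.

What stands on the right? The product `CC[C:6]1=[N:2][O:8][C@H:4](N(C)C)[C@H:3]1C#N` is one molecule with a five-membered ring that runs C6, N2, O8, C4, C3 and back to C6, and no atom in it has a formal charge.

What sits at the ring carbons? C4 is bonded to two heteroatoms, O8 and the nitrogen of the dimethylamino group. C3 and C4 are both stereocentres, with the configuration as drawn, and C6 carries no hydrogen.

By reaction energy is meant the difference between the separate, relaxed molecules of the two sides; both levels are run on one set of geometries, from B3LYP-D3(BJ)/def2-SVP; all energies are electronic energies in the gas phase. From B3LYP-D3(BJ)/def2-SVP to B3LYP-D3(BJ)/def2-TZVP this step's reaction energy goes from -31.7 kcal/mol to -27.6 kcal/mol, a shift of +4.1 kcal/mol. Among the 1,539 steps counted for this class, the same change of level shifts the reaction energy by +4.4 kcal/mol in the median, by +3.3 kcal/mol to +5.6 kcal/mol in eight of ten; this step is among those counted and lies inside that span. Given a further step of the class, the estimate of the reaction energy at B3LYP-D3(BJ)/def2-TZVP is the value at B3LYP-D3(BJ)/def2-SVP plus 4.4 kcal/mol, give or take 1.2 kcal/mol, as far as that span reaches from the median; it is the shift's spread that the margin measures: how near either level comes to the true value is another matter. Worked on this step, -31.7 kcal/mol plus 4.4 kcal/mol makes -27.3 kcal/mol; at B3LYP-D3(BJ)/def2-TZVP the calculation gives -27.6 kcal/mol, a gap of 0.3 kcal/mol, inside the margin. B3LYP-D3(BJ)/def2-TZVP puts this step's reaction energy too high: on the same geometries ωB97M-V/def2-TZVP gives -40.9 kcal/mol.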